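`O(CC)[C:3](=O)[CH:5]1[CH2:6][CH2:4][N:7]([CH2:1][CH2:2]1)S(=O)(c1c(cc(Cl)c(C(Nc2sc3CCCCc3c2C#N)=O)c1)Cl)=O`

The molecule holds a piperidine ring, a benzene ring with chlorine substituents, and a thiophene ring fused to a saturated carbocycle. A sulfonyl group joins N7 of the piperidine to the benzene ring, and an amide joins the benzene ring to the thiophene, which also carries a nitrile.

`O(CC)[C:3](=O)[CH:5]1[CH2:6][CH2:4][N:7]([CH2:1][CH2:2]1)S(=O)(c1c(cc(Cl)c(C(Nc2sc3CCCCc3c2C#N)=O)c1)Cl)=O`

An ethyl ester sits on C5 through C3, across the ring from N7, and the moving atoms are the ring atoms C2-C1-N7-C4-C6-C5. No bond forms or breaks: this is a piperidine ring passing out of its chair. The two minima are a chair and a twist-boat. The chair is the one in which C3 on C5 is axial. OrbMol v2 (a neural network potential) yielded the energies and geometries.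

The forecast took a plain cyclohexane-type ring as its yardstick and judged that three features of this molecule would pull both the crest and the end state beneath that reference. It reasoned that the ester group on C5 began in the less favourable chair, with gauche contacts against ring hydrogens, and that leaving the chair would release that cost. It then turned to N7, whose sulfonyl group withdraws electrons strongly, and held that this nitrogen was flattened and carried no axial hydrogen, leaving torsions about N7-C1 and N7-C4 soft and the crest cheaper if the eclipsing fell near that atom. The ester, it supposed, could also rotate to ease contacts as the ring twisted, and C3 could settle into a pseudo-equatorial-like position in the twist form. The large dichloroaryl sulfonyl group was judged to point away from the ring and add little, though contact between the ester and the sulfonyl oxygens or aryl ring might bring slight stabilisation in the gas phase if the boat-like shape drew the substituents on C5 and N7 together. Flagpole-type repulsion across the ring was taken to be mostly relieved by twisting. On these grounds the forecaster committed to a barrier and an end state both beneath the plain-ring values.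

The zero is the starting form, in gas-phase electronic energy. The path passes through a saddle point 10.8 kcal/mol above the start. The path started from one initial conformer. The forecast of 9.0 kcal/mol for the barrier lay 1.8 kcal/mol too low. The end lies 4.0 kcal/mol above the start. For end minus start the guess, 4.0 kcal/mol, equals what was computed. The crest leaves 6.8 kcal/mol for the reverse step. In the chair the total pucker of the ring is 0.56 Å, at the top of the barrier 0.53 Å, in the twist-boat 0.75 Å. The total of the bond angles around N7 is about 360° in the chair, 359° at the top of the barrier and about 360° in the twist-boat. The potential imitates ωB97M-V in def2-TZVPD. Whether this chair is the lower of the two was not computed. The opposite chair lies beyond this step and was not calculated.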